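Which bonds change in the step `C[S@@:1](=[N:5]C(=O)c1ccoc1)[CH:7]1CCC[CH2:9]1>>C[S:1][NH:5]C(=O)c1ccoc1.C1C[CH:7]=[CH:9]C1`, and how high is its barrier? In `C[S@@:1](=[N:5]C(=O)c1ccoc1)[CH:7]1CCC[CH2:9]1`, sulfur S1 carries three groups: a methyl group, the nitrogen N5 through a double bond, and C7 of a saturated ring of five carbons. N5 bears a carbonyl group, and the carbonyl carbon is joined to a furan ring at a ring carbon one atom removed from the ring oxygen. C7 is a ring carbon with one hydrogen. C9 stands next to it in the ring as a methylene carbon, and H9 is one of its two hydrogens. Sulfur is a stereocentre as drawn. The step drawn here, read from left to right, is a syn elimination of a sulfilimine over five centres, the nitrogen taking the beta hydrogen, giving an alkene and a sulfenamide. H9-C9 breaks and H9-N5 forms, which puts H9 on N5. C7-S1 breaks, which parts the ring of carbons from sulfur. C9-C7 rises to a double bond, the new bond of the ring in `[CH:9]1=[CH:7]CCC1`, where C7 and C9 each bear one hydrogen. In `C[S:1][NH:5]C(=O)c1ccoc1`, S1 now bears the methyl group and N5, through a single bond, and N5 bears the former H9, S1 and the carbonyl group. Both barriers count from the reactant at its lowest located minimum, at B3LYP-D3(BJ)/def2-SVP in the gas phase, with geometries and harmonic frequencies of that level; in this class one molecule passes through the saddle point. No vibration is ever at rest; what all of them keep at absolute zero is the zero-point energy, and its change enters the barrier. The electronic barrier of this step, 21.7 kcal/mol, becomes 17.4 kcal/mol with zero-point energy: the correction amounts to -4.3 kcal/mol. The class is counted over 95 steps: their median correction is -3.7 kcal/mol, and four in five of them fall between -3.9 kcal/mol and -3.5 kcal/mol; the step told here lies under that range. The electronic barrier of a further step, lowered by 3.7 kcal/mol, estimates the barrier with zero-point energy; the margin, 0.2 kcal/mol, was enough for at least four in five counted steps. What the median correction gives here, 18.0 kcal/mol, misses the computed 17.4 kcal/mol by 0.6 kcal/mol: outside the margin. B3LYP-D3(BJ)/def2-SVP puts this step's electronic barrier too low: on the same geometries ωB97M-V/def2-TZVP gives 32.2 kcal/mol.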